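What happens to the barrier when the methyl group on this diene is replaced by a methoxycarbonyl group?

Let us begin with the drawing. The methyl member is `C[C:5]1=[CH:6]C[CH:2]=[CH:4]1.C[CH:7]=[O:9]>>C[C:5]1=[CH:4][C@H:2]2C[C@@H:6]1[C@H:7](C)[O:9]2`, and the methoxycarbonyl member starts from the diene `COC(=O)[C:5]1=[CH:6]C[CH:2]=[CH:4]1` with the same aldehyde, `CC=O`. The diene ring has five atoms as drawn. The varied group sits on C5, an inner carbon of the diene. C5 is double-bonded to C6 and singly bonded to C4, and C4 is double-bonded to C2. C6 and C2 are the two ends of the diene, and a ring methylene links them.

Two bonds form: C6 joins the carbonyl carbon C7, and C2 joins the carbonyl oxygen O9. C7-O9 drops to a single bond. C5-C4 rises to a double bond, while C6-C5 and C4-C2 each drop to a single bond. C5 gains no new bond of its own, but it stands right next to C6, an atom that does gain one.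

From these structures alone, one would expect electrons to flow from the diene into the aldehyde. The forecaster reasoned that a richer diene should have a lower barrier and that a drained diene should have a higher one. It expected the methyl group to be a donor that would concentrate nucleophilic character on C6. The forecaster pictured C6 as the atom that would donate into C7. It expected the methoxycarbonyl group to pull density out of the diene and to deplete C6. The forecaster concluded that the methyl member should have the lower barrier. It also guessed the size of the gap between the two.

Barriers are counted from the separated molecules; unless something else is named they are given in electronic energy, in the gas phase, at ωB97M-V/def2-TZVP//B3LYP-D3(BJ)/def2-SVP. Each member's transition state is the exo one; the endo paths are not compared here. The blind forecast that the methyl member would have the lower barrier holds: the barrier in electronic energy above the separated molecules at ωB97M-V/def2-TZVP//B3LYP-D3(BJ)/def2-SVP in the gas phase for the methyl member, 21.4 kcal/mol, is lower than that for the methoxycarbonyl member, 23.3 kcal/mol. On the size of the gap, the blind forecast of 3.0 kcal/mol for the gap by which the methyl member would lie below the other, both barriers taken in electronic energy above the separated molecules at ωB97M-V/def2-TZVP//B3LYP-D3(BJ)/def2-SVP in the gas phase, came out 1.1 kcal/mol too large, which counts as a hit. Stated from one member to the other, the barrier in electronic energy above the separated molecules at ωB97M-V/def2-TZVP//B3LYP-D3(BJ)/def2-SVP in the gas phase of the methoxycarbonyl member lies 1.9 kcal/mol above that of the methyl member.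

Now look at the transition state of each member. The group stands on C5, and C5 is bonded to C6. The bonds to ask about are C6-C7 and then C2-O9. The bond orders are of Wiberg's kind, in the IAO basis, at B3LYP-D3(BJ)/def2-SVP. At the transition state of the methyl member, C2-O9 is less advanced than C6-C7. Turning to the other group, at the transition state of the methoxycarbonyl member, C6-C7 is further along than C2-O9.

Next, set the two members against each other bond by bond, and then ask how evenly the two bonds change. The two members are about the same in the mean share of their change in bond order that the two forming bonds have made, the share of its change in bond order that C6-C7 has made, the share of its change in bond order that C2-O9 has made and the synchronicity, all at the transition state.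

Where on the path does each saddle point stand? The transition state is central in both members.

And where does the step end? The reaction energy in electronic energy between the separate, relaxed molecules of the two sides at ωB97M-V/def2-TZVP//B3LYP-D3(BJ)/def2-SVP in the gas phase for the methyl member, -11.7 kcal/mol, and that for the methoxycarbonyl member, -11.5 kcal/mol, are about the same.

Last comes the method that supplied the geometries, where the barrier in electronic energy above the separated molecules at B3LYP-D3(BJ)/def2-SVP in the gas phase for the methoxycarbonyl member, 19.4 kcal/mol, is higher than that for the methyl member, 17.9 kcal/mol.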